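Read the drawing for what sits on the atoms that react: `C[Si](C)(C)[N:4]=[N+:7]=[N-:2].N#C[C:3]#[CH:9]>>C[Si](C)(C)[n:4]1[n:7][n:2][cH:9][c:3]1C#N`. The step drawn here, read from left to right, is a 1,3-dipolar cycloaddition of an azide to an alkyne.

The trimethylsilyl group sits on N4, the nitrogen at one end of the azide chain N4, N7, N2. Silicon carries three methyl groups and N4. N7, in the middle of the chain, carries the formal plus charge and bears no substituent. N2, at the other end, carries the formal minus charge and also bears no substituent. N4-N7 and N7-N2 are both drawn as double bonds.

On the other molecule, the cyano group sits on C3, and C9 bears one hydrogen. C3-C9 is drawn as a triple bond. The cyano group has its own triple bond, one atom beyond C3, and that bond stands outside the bonds that change.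

Each partner has two different ends. The azide has one end with silicon on it and one bare end, and the alkyne has one end with a cyano group and one with a hydrogen. The step as drawn pairs them in one way: N4 with C3, and N2 with C9. N4-C3 forms and N2-C9 forms, in the same step.

The product has a new five-membered ring of three nitrogens and two carbons. On neighbouring ring atoms, N4 bears the trimethylsilyl group and C3 bears the cyano group, while C9 keeps its hydrogen. The formal charges of the azide are gone.

Counted from the separated molecules: electronic energies, gas phase, geometries from B3LYP-D3(BJ)/def2-SVP throughout. 12.2 kcal/mol at B3LYP-D3(BJ)/def2-SVP, 18.1 kcal/mol at ωB97M-V/def2-TZVP: this step's barrier moves by +5.9 kcal/mol between the two. That move has a median of +5.8 kcal/mol in its class (131 steps computed alike) and runs from +5.1 kcal/mol to +6.7 kcal/mol in eight of ten: this step lies inside that span. The barrier at B3LYP-D3(BJ)/def2-SVP with the class's median added came within 0.9 kcal/mol of the barrier at ωB97M-V/def2-TZVP in eight of ten or more of these steps: allow for as much on a next step of the class. For this step the sum is 18.0 kcal/mol and the barrier at ωB97M-V/def2-TZVP 18.1 kcal/mol: 0.1 kcal/mol apart, within the allowance; taken as it is, the barrier at B3LYP-D3(BJ)/def2-SVP misses that at ωB97M-V/def2-TZVP by 5.9 kcal/mol; this step is one of the 131 steps counted.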